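We begin with what the forecaster has on the board: the structures and the bonds that change, and no number of the calculation. Let us draw the reaction: `Cc1ccc2c(c1)C(=O)N([C@H](C[C:4](=O)[O-:1])c1cccs1)C2=O.Fc1ccc([CH2:5][Br:9])cc1>>Cc1ccc2c(c1)C(=O)N([C@H](C[C:4](=O)[O:1][CH2:5]c1ccc(F)cc1)c1cccs1)C2=O.[Br-:9]`. The step drawn here, read from left to right, is a displacement of halide from an alkyl halide by a carboxylate. In the drawing, the substrate carries its negative charge on the carboxylate, and O1 is one of the two oxygens on C4. C5 is the methylene carbon of the fluorobenzyl bromide, bonded to Br9 and to the ring that bears the fluorine. O1-C5 forms and C5-Br9 breaks.

The forecaster reasoned that a charge shared over two oxygens and a nearby polar imide would make the carboxylate only a moderate nucleophile. The forecaster thought that the binding of the two partners would be partly given up at the transition state, and that this would raise the barrier. Against that, the benzylic carbon should be a very good substitution centre, and bromide should be an excellent leaving group. The forecaster expected the ring pi system to stabilise the transition state. The forecaster expected the para fluorine to have little effect. With these weights, the forecaster guessed one figure for the barrier. The forecaster reasoned that a benzylic transition state would be loose, with C5-Br9 stretched and O1-C5 long beside the bond in the product.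

Now we turn to the calculation. The neural network potential OrbMol v2 stands in for ωB97M-V/def2-TZVPD throughout; only one starting conformer was followed. The setting, unless another is named: free energy (low modes after Grimme, 1 atm), OrbMol v2, the gas phase, with a barrier measured from the complex of the two partners. The calculation gives a 12.2 kcal/mol barrier. The blind forecast of 10.5 kcal/mol for the barrier came out 1.7 kcal/mol too low, which counts as a hit.

Next we look at the bonds. The charges are GFN2-xTB charges and the bond orders are of Wiberg's kind from GFN2-xTB, on the potential's geometries. On the board we write an O1-C5 bond order of 0.26 at the transition state, a C5-Br9 bond order of 0.52 and a C4-O1 bond order of 1.39. We add the charge on each partner: the substrate has given up charge at the transition state, and the fluorobenzyl bromide has taken up charge at the transition state.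

Now the lengths, one bond at a time. For the bond to bromine we write down C5-Br9 at 1.98 Å at the reactant end of the path and C5-Br9 at 2.43 Å at the transition state. The forecast of 2.33 Å for C5-Br9 came out 0.10 Å too short, which counts as a hit. For the bond to oxygen we write down O1-C5 at 1.46 Å at the product end of the path and O1-C5 at 2.10 Å at the transition state. The forecast of 2.02 Å for O1-C5 came out 0.08 Å too short, which counts as a hit.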